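Take the drawing `Fc1ccc([N:9]=[N+:2]=[N-:4])cc1.COC[C:8]#[CH:3]>>COC[c:8]1[n:4][n:2][n:9](-c2ccc(F)cc2)[cH:3]1` and read off what it demands: N9-C3 forms, and N4-C8 forms. No bond breaks as drawn. C3-C8 stands as a triple bond on the left and N2-N4 as a double bond, and both end inside the product's five-membered ring of C8, N4, N2, N9 and C3. As drawn, from left to right, this step is a 1,3-dipolar cycloaddition of an azide to an alkyne.

What stands between the two separate molecules and that ring? How high is the saddle point on the way, and does the answer stay one number when the kind of energy changes? Unless the sentence names something else, read every energy as electronic energy at ωB97M-V/def2-TZVP on geometries from B3LYP-D3(BJ)/def2-SVP in the gas phase and every barrier as measured from the separated molecules. On that footing, the saddle point presents a barrier that comes to 18.7 kcal/mol above the separated molecules, in electronic energy at ωB97M-V/def2-TZVP//B3LYP-D3(BJ)/def2-SVP in the gas phase.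

Does zero-point energy move that number? With it, the step faces a barrier that comes to 19.2 kcal/mol above the separated molecules, in electronic energy with zero-point energy at ωB97M-V/def2-TZVP//B3LYP-D3(BJ)/def2-SVP in the gas phase.

And what of enthalpy? Here the step carries a barrier that comes to 19.0 kcal/mol above the separated molecules, in enthalpy at ωB97M-V/def2-TZVP//B3LYP-D3(BJ)/def2-SVP in the gas phase.

Free energy is the next kind to ask about. How does the saddle point stand once it is counted that way? The step comes out with a barrier that comes to 30.8 kcal/mol above the separated molecules, in free energy (harmonic, 1 atm) at ωB97M-V/def2-TZVP//B3LYP-D3(BJ)/def2-SVP in the gas phase.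

Free energy still leaves open how the soft vibrations are handled. The treatment of low modes after Grimme places each vibration's entropy between that of a harmonic oscillator and that of a free rotor, the softer the vibration, the closer to the rotor, while zero-point energy and enthalpy stay harmonic. Which barrier comes out of that treatment? The calculation arrives at a barrier that comes to 32.3 kcal/mol above the separated molecules, in free energy (low modes after Grimme, 1 atm) at ωB97M-V/def2-TZVP//B3LYP-D3(BJ)/def2-SVP in the gas phase.

One question stays open, that of the standard state. What becomes of each of these two free energies when the standard state changes? With the harmonic treatment, the step has a barrier that comes to 28.9 kcal/mol above the separated molecules, in free energy (harmonic, 1 M) at ωB97M-V/def2-TZVP//B3LYP-D3(BJ)/def2-SVP in the gas phase. With the low modes after Grimme, the step has a barrier that comes to 30.4 kcal/mol above the separated molecules, in free energy (low modes after Grimme, 1 M) at ωB97M-V/def2-TZVP//B3LYP-D3(BJ)/def2-SVP in the gas phase.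

Where does the path end, once the ring stands? The step ends with a reaction energy that comes to -69.0 kcal/mol between the minima at the two ends of the path, in electronic energy at ωB97M-V/def2-TZVP//B3LYP-D3(BJ)/def2-SVP in the gas phase. The step also shows a reaction energy that comes to -67.1 kcal/mol between the minima at the two ends of the path, in electronic energy at B3LYP-D3(BJ)/def2-SVP in the gas phase.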